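`CC(=O)/[CH:8]=[N+:7](/C)[O-:6].C[C:5](C)=[N:2]C(F)(F)F`

Five reacting atoms make up the ring in which the bonds change: C8, N7 and O6 on one partner, C5 and N2 on the other. The reaction as drawn is `CC(=O)/[CH:8]=[N+:7](/C)[O-:6].C[C:5](C)=[N:2]C(F)(F)F>>CC(=O)[C@@H:8]1[N:7](C)[O:6][N:2](C(F)(F)F)[C:5]1(C)C`. The step drawn here, read from left to right, is a 1,3-dipolar cycloaddition of a nitrone to an imine. This way round is one of two ways in which these two partners could add; calculation alone does not settle which way such partners take in an experiment.

The nitrone `CC(=O)/[CH:8]=[N+:7](/C)[O-:6]` holds the chain of C8, N7 and O6. C8 carries one hydrogen and a carbonyl group, N7 carries a methyl group and the formal positive charge, O6 carries the formal negative charge, and the double bond lies between C8 and N7. The imine `C[C:5](C)=[N:2]C(F)(F)F` has its double bond between C5 and N2; C5 carries two methyl groups and N2 carries a trifluoromethyl group. In the product `CC(=O)[C@@H:8]1[N:7](C)[O:6][N:2](C(F)(F)F)[C:5]1(C)C` the atoms stand in one ring in the sequence C8, N7, O6, N2, C5, and no formal charge remains. C8-C5 forms, and O6-N2 forms. C8-N7 drops to a single bond, and C5-N2 drops to a single bond. O6 ends up bonded to both N7 and N2, so the ring holds a chain of three heteroatoms. The carbonyl group stays on C8 outside the ring, and C8 is a stereocentre in the product as drawn. The transition state on this path is exo, with the carbonyl group on C8 turned s-trans to the reacting C8-N7 double bond.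

Unless something else is named, an energy here is an electronic energy at B3LYP-D3(BJ)/def2-SVP in the gas phase and a barrier is counted from the complex of the two partners. By bond order is meant the Wiberg bond order in the IAO basis. Attention goes to the gaps between C8 and C5 and between O6 and N2: 50% into the stretch of the path in which the bonds change, the electronic energy at B3LYP-D3(BJ)/def2-SVP in the gas phase stands at 34.3 kcal/mol above the complex of the two partners; C8-C5 is 1.93 Å long (bond order 0.52), O6-N2 is 2.13 Å long (0.29).

Where does the transition state lie on the path? 58% of the stretch of the path in which the bonds change lies before the transition state. How far have the two forming bonds come there? At the transition state the two forming bonds stand, on average, at 54% of their change in bond order; under 40% counts as early and over 60% as late, so it is central; the per cent of the stretch measures something else, the place on the way. Which of the two has come further? At the transition state, C8-C5 is further along than O6-N2. How high is the transition state? In the calculation the climb comes out as a barrier of 34.8 kcal/mol above the complex of the two partners, in electronic energy at B3LYP-D3(BJ)/def2-SVP in the gas phase. Beside it stands a barrier of 37.3 kcal/mol above the complex of the two partners, in electronic energy at ωB97M-V/def2-TZVP//B3LYP-D3(BJ)/def2-SVP in the gas phase.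

Do C8-C5 and O6-N2 change together or one after the other? Along the path C8-C5 changes before O6-N2. C8-C5 reaches half of its change at 47% of the stretch of the path in which the bonds change, and O6-N2 reaches half of its change at 66% of that stretch. The path has a single stage.

Then the same four atoms, C8, C5, O6 and N2, come into view again: 76% into the stretch of the path in which the bonds change, the electronic energy at B3LYP-D3(BJ)/def2-SVP in the gas phase stands at 33.5 kcal/mol above the complex of the two partners; C8-C5 is 1.67 Å long (bond order 0.82), O6-N2 is 1.86 Å long (0.57). From the point at 76% of that stretch the energy has 7.2 kcal/mol yet to fall to the minimum at the product end of the path. The calculation gives a reaction energy that comes to 26.3 kcal/mol between the minima at the two ends of the path, in electronic energy at B3LYP-D3(BJ)/def2-SVP in the gas phase. This step's reaction energy is better taken from ωB97M-V/def2-TZVP, which on the same geometries gives +17.6 kcal/mol.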